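Student: I have this azide in front of me, and I cannot see what changes between its two sides: which bonds, and between which atoms?

Tutor: Look at the groups round the reacting atoms in `O=[C:3]([N:5]=[N+:4]=[N-:6])[c:1]1cccc(F)c1>>[N:6]#[N:4].O=[C:3]=[N:5][c:1]1cccc(F)c1`. On the left, the carbonyl carbon C3 bears its oxygen, the ring carbon C1 and the azide nitrogen N5; N5 is bonded on to the middle azide nitrogen N4, and N4 to the end nitrogen N6. As drawn, from left to right, this step is a Curtius rearrangement. The one molecule on the left is meta-fluorobenzoyl azide, with the fluorine on the benzene ring meta to C1. N4 carries a formal positive charge and N6 a formal negative charge. The right side has two molecules, dinitrogen and meta-fluorophenyl isocyanate, and neither carries a formal charge. Dinitrogen holds N4 and N6, and N4-N6, drawn double on the left, is drawn triple on the right. The nitrogen of the isocyanate is N5, and its carbon is C3. New on the product side is C1-N5: the ring carbon C1 passes from C3 to N5. Gone are C1-C3 and N5-N4. C3-N5 rises to a double bond.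

The geometries come from B3LYP-D3(BJ)/def2-SVP and stay the same at both levels; all energies are electronic energies in the gas phase; reaction energies are differences between the separate, relaxed molecules of the two sides. From B3LYP-D3(BJ)/def2-SVP to B3LYP-D3(BJ)/def2-TZVP this step's reaction energy goes from -44.2 kcal/mol to -49.0 kcal/mol; the shift is -4.8 kcal/mol. For this class (224 counted steps), the same change of level shifts the reaction energy by -4.8 kcal/mol in the median, by -5.4 kcal/mol to -4.5 kcal/mol in eight of ten; this step is among those counted and lies inside that span. For a further step of this class, the estimate of the reaction energy at B3LYP-D3(BJ)/def2-TZVP is the value at B3LYP-D3(BJ)/def2-SVP less 4.8 kcal/mol, with a margin of 0.6 kcal/mol (how far that span reaches from its median); the margin tells how well the one level can stand in for the other in this class, not how accurate either is. Worked on this step, -44.2 kcal/mol less 4.8 kcal/mol makes -49.0 kcal/mol: the value at B3LYP-D3(BJ)/def2-TZVP, to the tenth.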